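Start with what sits on the reacting atoms in `C=CC[N:1]=[N+:8]=[N-:7].c1cc(C[C:3]#[CH:5])co1>>C=CC[n:1]1[n:8][n:7][cH:5][c:3]1Cc1ccoc1`. N1 carries an allyl group, and N1 and N7 are the two ends of the azide chain, with N8 between them. C3 carries a methylene group that leads to a furan ring, and C5 carries a hydrogen. Two bonds form, N1-C3 and N7-C5, so a ring of five atoms closes.

As drawn, from left to right, this step is a 1,3-dipolar cycloaddition of an azide to an alkyne.

What would you expect from these structures alone? The forecaster judged both substituents electronically mild. It reasoned that the methylene would insulate the furan from the triple bond. The forecaster expected a large frontier orbital gap and a sluggish step with no activating group on either partner. It reasoned that the allyl group beside the furylmethyl group would add a further penalty. As for the product side, the forecaster reasoned that two pi bonds would be traded for two sigma bonds and a triazole ring. It expected a strongly negative reaction energy from that trade.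

Now to the energies, and to the convention behind them: unless something else is named, barriers are counted from the separated molecules and given in electronic energy, in the gas phase, at ωB97M-V/def2-TZVP//B3LYP-D3(BJ)/def2-SVP. How high is the step, then? The calculation gives a barrier that comes to 17.7 kcal/mol above the separated molecules, in electronic energy at ωB97M-V/def2-TZVP//B3LYP-D3(BJ)/def2-SVP in the gas phase. The blind forecast of 25.0 kcal/mol for the barrier in electronic energy above the separated molecules at ωB97M-V/def2-TZVP//B3LYP-D3(BJ)/def2-SVP in the gas phase was 7.3 kcal/mol too high.

From where do you count, though? The same saddle point also shows a barrier that comes to 23.4 kcal/mol above the complex of the two partners, in electronic energy at ωB97M-V/def2-TZVP//B3LYP-D3(BJ)/def2-SVP in the gas phase. How far apart do the two zeros lie at the level of the geometries? Counted from the complex of the two partners the barrier in electronic energy at B3LYP-D3(BJ)/def2-SVP in the gas phase is 7.8 kcal/mol higher than counted from the separated molecules. One caution: in a basis of this size each partner borrows the other's basis functions once the two are close, which lowers the complex and the transition state by a few kcal/mol against the separated molecules (basis-set superposition).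

Now keep the geometries and vary the method. With the saddle point and the minima on both sides kept as optimised at B3LYP-D3(BJ)/def2-SVP, the barrier in electronic energy above the separated molecules in the gas phase comes to 10.9 kcal/mol at B3LYP-D3(BJ)/def2-SVP, 10.2 kcal/mol at B3LYP-D3(BJ)/6-31G(d), 10.9 kcal/mol at PBE0-D3(BJ)/def2-SVP and 17.7 kcal/mol at ωB97M-V/def2-TZVP. You can take the comparisons one at a time. First the basis set: in electronic energy in the gas phase, the change from B3LYP-D3(BJ)/def2-SVP to B3LYP-D3(BJ)/6-31G(d)//B3LYP-D3(BJ)/def2-SVP moves the barrier, counted from the separated molecules, by 0.7 kcal/mol: the two values count as about the same. Then the functional: in electronic energy in the gas phase, the change from B3LYP-D3(BJ)/def2-SVP to PBE0-D3(BJ)/def2-SVP//B3LYP-D3(BJ)/def2-SVP moves the barrier, counted from the separated molecules, by 0.0 kcal/mol: the two values count as about the same.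

Where does the step lead? The path ends with a reaction energy that comes to -70.3 kcal/mol between the minima at the two ends of the path, in electronic energy at ωB97M-V/def2-TZVP//B3LYP-D3(BJ)/def2-SVP in the gas phase. The geometry's own method shows a reaction energy that comes to -69.1 kcal/mol between the minima at the two ends of the path, in electronic energy at B3LYP-D3(BJ)/def2-SVP in the gas phase. The two sides show a reaction energy that comes to -77.3 kcal/mol between the separate, relaxed molecules of the two sides, in electronic energy at ωB97M-V/def2-TZVP//B3LYP-D3(BJ)/def2-SVP in the gas phase. The blind forecast of -62.0 kcal/mol for the reaction energy in electronic energy between the separate, relaxed molecules of the two sides at ωB97M-V/def2-TZVP//B3LYP-D3(BJ)/def2-SVP in the gas phase was 15.3 kcal/mol too high.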